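In `C[N-:7][N+:3]#[C:1]c1ccc(F)cc1.CO[C:6]#[CH:2]>>CO[c:6]1[c:1](-c2ccc(F)cc2)[n:3][n:7](C)[cH:2]1`, a methyl group sits on N7, which carries the formal negative charge, and a para-fluorophenyl group sits on C1. N3, between them, carries the formal positive charge and bears no substituent. In the other molecule, methoxyacetylene, the oxygen of the methoxy group is attached to C6, and C2 is the terminal carbon with its one hydrogen. The first molecule is an open chain of three heavy atoms, C1, N3 and N7, with a triple bond between C1 and N3 and a single bond between N3 and N7. The second molecule has its triple bond between C6 and C2. The two molecules join end to end. At the carbon end of the chain, C1-C6 forms to the carbon that bears the methoxy group, and at the nitrogen end, N7-C2 forms to the terminal carbon. The triple bonds drawn for C1-N3 and C6-C2 become bonds of the ring, and the formal charges on N3 and N7 are gone. The new ring has five atoms, two of them adjacent nitrogens.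

This reaction's class has a card (a summary in numbers, counted over reactions of one class), which rests on 33 reactions of our own computing; each is, as drawn, a 1,3-dipolar cycloaddition of a nitrile imine to an alkyne; all of them pair a nitrile imine with a terminal alkyne; where a reaction has more than one path, the card counts the one that bonds the substituted carbon of the alkyne to the carbon end of the dipole; they have 10 to 15 non-hydrogen atoms in all. The level is ωB97M-V/def2-TZVP//B3LYP-D3(BJ)/def2-SVP in the gas phase, the energies are electronic, and a barrier counts from the separated molecules. On the card the middle eight tenths of the barriers run from 1.5 kcal/mol to 9.4 kcal/mol, around a median of 5.5 kcal/mol. Tried on its own members, each left out in turn, the median of the others misses the calculated barrier by 2.3 kcal/mol on the mean; 52% of these estimates lie within two kcal/mol. Left out in its turn, this reaction is given 5.4 kcal/mol. The barrier that the calculation finds for this reaction is 6.7 kcal/mol. Of the card's barriers eight in ten fill a range, and this one lies inside it. Estimate and calculation lie 1.3 kcal/mol apart, the estimate too low; on the mean the card errs by 2.3 kcal/mol, so this miss is the smaller. At the saddle point, eight of ten of the card's reactions show C1-C6 at 2.32 Å to 2.47 Å; estimate 2.36 Å, calculation 2.35 Å; eight of ten of the card's reactions show N7-C2 at 2.28 Å to 2.45 Å; estimate 2.37 Å, calculation 2.49 Å.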